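Put yourself where the forecaster stood. It had the two structures, the bonds that change, the level, the medium and the question. It had no number of the calculation: no energy, no length, no bond order. Now look at the drawing with me.

Here is the step as drawn: `COC(=O)[c:1]1[cH:4][cH:8]oc(=O)[cH:9]1.CC(=O)[C:2]#[CH:6]>>COC(=O)[C:1]1=[CH:4][C@H:8]2OC(=O)[C@@H:9]1[C:2](C(C)=O)=[CH:6]2`. The step drawn here, read from left to right, is a Diels-Alder reaction of a 2-pyrone with an alkyne. Partner A is `COC(=O)[c:1]1[cH:4][cH:8]oc(=O)[cH:9]1`, which bears C1, C4, C8 and C9, and partner B is `[CH:6]#[C:2]C(C)=O`, which bears C2 and C6.

Read the labels first. Two bonds form, C9-C2 and C8-C6. In partner A, C9 stands beside the lactone carbonyl, C8 stands beside the ring oxygen, and C1 carries the ester group. In partner B, C2 carries the acetyl group and C6 is the alkyne end with its hydrogen. In the product the lactone spans the new ring as a bridge.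

What can you reason from that alone? The forecaster thought that both partners would be electron-poor. It reasoned that neither partner would be strongly donating. The forecaster expected a weak orbital interaction, and that should push the barrier up. Joining two molecules should add an entropic cost on top.

What about the two forming bonds? The forecaster mistook C8 for the more nucleophilic end of the diene, given the ring oxygen beside it, though donation from that oxygen in fact favours the far end, C9. It reasoned that C6 would be the electrophilic end of the conjugated ketone. It thought that the adjacent lactone carbonyl would deactivate C9. The forecaster concluded that C8-C6 should be the shorter bond at the saddle point and that C9-C2 should be noticeably longer.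

And the look of the transition state? The forecaster pictured both forming bonds still long and the ring still distant from its final geometry. It expected substantial orbital overlap to be present already. The forecaster concluded that the transition state would be central.

Turn now to the calculation: along the path the bonds change in one stage. The saddle point carries a single imaginary frequency of 475i cm-1. Of the stretching of the two forming bonds in the imaginary mode, C8-C6 makes up 64%.

How long is the forming bond at C8? The optimised structure has C8-C6 at 2.11 Å at the transition state. The forecast of 2.12 Å for C8-C6 is 0.01 Å longer than the calculated value and counts as a hit.

And at the other end of the diene? Here the computed geometry has C9-C2 at 2.34 Å. The forecast of 2.45 Å for C9-C2 is 0.11 Å longer than the calculated value and counts as a hit. For scale, take the finished bonds, with C8-C6 at 1.52 Å at the product end of the path and C9-C2 at 1.53 Å.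

Next you want energies, and first you need their terms: energies are given in free energy (harmonic, 1 atm) at ωB97M-V/def2-TZVP//B3LYP-D3(BJ)/def2-SVP in the gas phase, unless something else is named, and a barrier is counted from the separated molecules.

What does it cost to bring the two molecules to the saddle point? Split the climb into its parts. The 18.7 kcal/mol of electronic energy to distort partner A, the 11.7 kcal/mol of electronic energy to distort partner B and the electronic interaction energy of -17.8 kcal/mol between them add up to the barrier of 12.6 kcal/mol in electronic energy above the separated molecules at B3LYP-D3(BJ)/def2-SVP in the gas phase. Of the two partners, the electronic distortion energy of partner B at B3LYP-D3(BJ)/def2-SVP in the gas phase, 11.7 kcal/mol, is smaller than that of partner A, 18.7 kcal/mol.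

And the barrier in free energy? The calculation arrives at a barrier in free energy (harmonic, 1 atm) above the separated molecules at ωB97M-V/def2-TZVP//B3LYP-D3(BJ)/def2-SVP in the gas phase that comes to 31.0 kcal/mol. The blind forecast of 32.0 kcal/mol for the barrier in free energy (harmonic, 1 atm) above the separated molecules at ωB97M-V/def2-TZVP//B3LYP-D3(BJ)/def2-SVP in the gas phase lies 1.0 kcal/mol over the calculated value and counts as a hit.

What lies on the far side of the saddle point? The two sides of the drawn step stand apart by a reaction energy of -26.6 kcal/mol in free energy (harmonic, 1 atm) between the separate, relaxed molecules of the two sides at ωB97M-V/def2-TZVP//B3LYP-D3(BJ)/def2-SVP in the gas phase.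

One question is left, the look of the saddle point, and it needs a word on terms: by bond order is meant the Wiberg bond order in the IAO basis, by charge the IAO charge, at B3LYP-D3(BJ)/def2-SVP. Take the two bonds that form, with C8-C6 with a bond order of 0.39 at the transition state and C9-C2 with a bond order of 0.27. Then come the ring bonds, with C1-C4 with a bond order of 1.40, C9-C1 with a bond order of 1.38 and C4-C8 with a bond order of 1.35. Between the alkyne carbons stands C2-C6 with a bond order of 2.41.

How far along is that? Measured from one end of the path to the other, C8-C6 stands at 39% of its change in bond order, and C9-C2 stands at 28% of its change in bond order. On average the two forming bonds stand at 33% of their change in bond order. The blind forecast that the transition state would be central does not hold: the saddle point is early.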